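`COC(OC)[C:8]#[N+:9][N-:2][C:5](C(F)(F)F)=[CH2:3]`

Question: what is the barrier of the step below, and what number does one and the same saddle point take in each kind of energy?

The open chain carries a dimethoxymethyl group on C8, the carbon at one end, and a trifluoromethyl group on C5, the carbon next to the methylene end C3. Between C8 and C5 stand N9 and N2, with a formal positive charge on N9 and a formal negative charge on N2, and C8 is joined to N9 by a triple bond. The reaction as drawn is `COC(OC)[C:8]#[N+:9][N-:2][C:5](C(F)(F)F)=[CH2:3]>>COC(OC)[C:8]1=[N:9][N:2]=[C:5](C(F)(F)F)[CH2:3]1`. As drawn, from left to right, this step is a 1,5-electrocyclisation of an N-vinyl nitrile imine. The product is drawn with a five-membered ring. In the drawing, C8-C3 forms, N2-C5 rises to a double bond and C5-C3 drops to a single bond. The triple bond C8-N9 on the left is drawn as a double bond on the right, and the formal charges on N9 and N2 are gone.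

How high is the saddle point on the way to this ring? How does that height change from one kind of energy to the next, and where does the step end? Throughout, energies are given in electronic energy at ωB97M-V/def2-TZVP//B3LYP-D3(BJ)/def2-SVP in the gas phase and a barrier is counted from the reactant at its lowest located minimum, unless something else is named. On that basis the step has a barrier that comes to 15.1 kcal/mol in electronic energy above the reactant at its lowest located minimum at ωB97M-V/def2-TZVP//B3LYP-D3(BJ)/def2-SVP in the gas phase.

Zero-point energy is the energy a molecule keeps in its vibrations even in their lowest state. With this term included, the step has a barrier that comes to 14.3 kcal/mol in electronic energy with zero-point energy above the reactant at its lowest located minimum at ωB97M-V/def2-TZVP//B3LYP-D3(BJ)/def2-SVP in the gas phase. Going from electronic energy to electronic energy with zero-point energy at B3LYP-D3(BJ)/def2-SVP in the gas phase moves the barrier, counted from the reactant at its lowest located minimum, by 0.8 kcal/mol: the two values count as about the same.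

Enthalpy is the next kind, and here the calculation finds a barrier that comes to 13.7 kcal/mol in enthalpy above the reactant at its lowest located minimum at ωB97M-V/def2-TZVP//B3LYP-D3(BJ)/def2-SVP in the gas phase. Going from electronic energy to enthalpy at B3LYP-D3(BJ)/def2-SVP in the gas phase lowers the barrier, counted from the reactant at its lowest located minimum, by 1.4 kcal/mol.

Free energy comes next, with a barrier that comes to 15.3 kcal/mol in free energy (harmonic, 1 atm) above the reactant at its lowest located minimum at ωB97M-V/def2-TZVP//B3LYP-D3(BJ)/def2-SVP in the gas phase. The treatment of the low modes is a further choice, and it brings a barrier that comes to 14.9 kcal/mol in free energy (low modes after Grimme, 1 atm) above the reactant at its lowest located minimum at ωB97M-V/def2-TZVP//B3LYP-D3(BJ)/def2-SVP in the gas phase.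

The standard state is the remaining choice. The harmonic treatment then has a barrier that comes to 15.3 kcal/mol in free energy (harmonic, 1 M) above the reactant at its lowest located minimum at ωB97M-V/def2-TZVP//B3LYP-D3(BJ)/def2-SVP in the gas phase. The treatment after Grimme has a barrier that comes to 14.9 kcal/mol in free energy (low modes after Grimme, 1 M) above the reactant at its lowest located minimum at ωB97M-V/def2-TZVP//B3LYP-D3(BJ)/def2-SVP in the gas phase.

Where does the step lead? The step has a -48.3 kcal/mol reaction energy in electronic energy between the minima at the two ends of the path at ωB97M-V/def2-TZVP//B3LYP-D3(BJ)/def2-SVP in the gas phase. The calculation gives a -37.1 kcal/mol reaction energy in electronic energy between the minima at the two ends of the path at B3LYP-D3(BJ)/def2-SVP in the gas phase.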